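The forecaster in this case had the structures, the bonds that change, the level and the medium in front of it, and no number from the calculation. The step as drawn is `[N+](=O)([O-])c1cc(cc(c1)C(NCc1ccc(N2CCC(O[c:9]3[cH:3][cH:7]c(cc3)OC(F)(F)F)CC2)cc1)=O)C(F)(F)F.[CH3:4]>>[C:9]1([C@@H:3]([CH3:4])[CH:7]C(=CC=1)OC(F)(F)F)OC1CCN(c2ccc(CNC(=O)c3cc(cc(C(F)(F)F)c3)[N+](=O)[O-])cc2)CC1`. The step is an attack of a small carbon radical on a ring carbon of a six-membered aromatic ring.

On the left, C3 is a ring carbon bearing hydrogen, bonded to C7 and to C9, and C9 carries the ether oxygen. On the right, C3 also bears the methyl carbon C4. C3-C4 is the one bond that forms.

The forecaster reasoned that a strong carbon-carbon sigma bond would form, so the step should be clearly exothermic. It expected an early transition state with a long forming bond C3-C4. The forecaster reasoned that the unpaired electron would spread over C7, C9 and, mistakenly, the ring carbon bearing the trifluoromethoxy group, which is meta to C3; the third site is in fact the CH para to C3. On that mistaken premise, both oxygen substituents were thought to offer some stabilisation to that radical. The ether oxygen was thought to be the better donor, and the forecaster reasoned that the trifluoromethoxy group would withdraw electrons inductively. The methyl radical was thought to be nearly neutral in polarity, so these effects should shift the barrier only a small amount from that of plain benzene. The forecaster argued that the large substrate would offer dispersion attraction to the incoming radical, and that this should lower the energy a little relative to the separate molecules. The slight stabilisation of the radical was thought to work in the same direction. The forecaster concluded that the barrier should lie a little under that of an unactivated arene.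

Counting starts at the isolated molecules, with gas-phase electronic energy. Both geometries and energies stem from OrbMol v2, which is a neural network potential.

The calculation arrives at a barrier of 7.2 kcal/mol. The blind forecast of 7.5 kcal/mol for the barrier lies 0.3 kcal/mol over the calculated value. The step as a whole comes to a -19.5 kcal/mol reaction energy between the separated, relaxed molecules of both sides. The barrier belongs to a single initial conformer.

For the two ring bonds at C3, the geometries show a C3-C7 separation of 1.38 Å at the path's start and a C9-C3 distance of 1.39 Å at the path's start. Then come a C3-C7 distance of 1.41 Å at the saddle and a C9-C3 distance of 1.42 Å in the transition structure. Then come a C3-C7 distance of 1.50 Å in the path's last minimum and a C9-C3 distance of 1.50 Å at the end of the path.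

The bond to the methyl carbon shows C3-C4 measuring 1.54 Å at the product end of the path. Its counterpart is a C3-C4 distance of 2.19 Å at the transition state. The forecast of 2.30 Å for C3-C4 is 0.11 Å longer than the calculated value. The potential was fitted to ωB97M-V/def2-TZVPD. A fit to DFT on steps of this kind raised the energy of the separated reactants by four tenths of a kcal/mol.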